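Which bonds have to be made and broken in `[Cl:4][C:6][Cl:9].FC[C:5]#[CH:2]>>FC[C:5]1=[CH:2][C@:6]1([Cl:4])[Cl:9]`: C6-C2, C6-C5, or others as well?

The step drawn here, read from left to right, is an addition of a singlet carbene to an alkyne (a cyclopropene forms).

What stands on the left? `[Cl:4][C:6][Cl:9]` is dichlorocarbene, whose C6 carries Cl4 and Cl9 and nothing else. `[CH:2]#[C:5]CF` is a terminal alkyne: C2 bears one hydrogen, and C5 bears a fluoromethyl group.

What is new on the right? C6 is bonded to both alkyne carbons: C6-C2 forms and C6-C5 forms, two new bonds. No bond is lost. C2-C5, drawn triple in the alkyne, is drawn double in the product.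

What does the product look like? `FC[C:5]1=[CH:2][C:6]1([Cl:4])[Cl:9]` holds a three-membered ring. Its members are C2, C5 and C6, and C6 now has four neighbours.

Electronic energies in the gas phase are used throughout; each reaction energy is taken between the separate, relaxed molecules of the two sides; one set of geometries, optimised at B3LYP-D3(BJ)/def2-SVP, serves both levels.

This step's reaction energy is -67.5 kcal/mol at B3LYP/def2-SVP and -72.1 kcal/mol at B3LYP-D3(BJ)/def2-SVP: a shift of -4.6 kcal/mol.

Within the class, over 239 counted steps, the shift has its median at -4.7 kcal/mol; -7.8 kcal/mol to -3.3 kcal/mol holds eight of ten; this step is among those counted and lies inside that span.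

With a further step of this class in hand, take 4.7 kcal/mol off its reaction energy at B3LYP/def2-SVP to estimate the one at B3LYP-D3(BJ)/def2-SVP, with a margin of 3.1 kcal/mol, as far as that span reaches from the median; the margin is on the shift between the two levels alone, not on how accurate either level is.

On this step: -67.5 kcal/mol less 4.7 kcal/mol gives -72.2 kcal/mol; at B3LYP-D3(BJ)/def2-SVP the calculation gives -72.1 kcal/mol, 0.1 kcal/mol away, inside the margin.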